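`[CH:9]#[N+:3][CH2-:7].COC(=O)[C:4]#[C:6]C(F)(F)F`

Two bonds have to be made, C9-C4 and C7-C6, and the drawing shows none broken outright: `[CH:9]#[N+:3][CH2-:7].COC(=O)[C:4]#[C:6]C(F)(F)F>>COC(=O)[C:4]1=[C:6](C(F)(F)F)[CH2:7][N:3]=[CH:9]1`. As drawn, from left to right, this step is a 1,3-dipolar cycloaddition of a nitrile ylide to an alkyne. The ylide is a chain of three heavy atoms: C9, which carries one hydrogen, is triply bonded to N3, and N3 is singly bonded to the methylene carbon C7. Its formal charges are positive on N3 and negative on C7. The second reactant has a carbon-carbon triple bond between C4 and C6; a methyl ester group, attached through its carbonyl carbon, stands on C4, and a trifluoromethyl group stands on C6. The product is a neutral molecule with one five-membered ring, made up of C4, C6, C7, N3 and C9. In this ring, C4 and C6 are joined by a double bond, and so are N3 and C9; each of these pairs shares a triple bond on the reactant side. The new bonds place the ester-bearing C4 next to C9 and the trifluoromethyl-bearing C6 next to C7. The ring nitrogen N3 carries no hydrogen and no formal charge in the product. Electronic energies in the gas phase are used throughout; each reaction energy is taken between the separate, relaxed molecules of the two sides; both levels are run on one set of geometries, from B3LYP-D3(BJ)/def2-SVP. This step's reaction energy is -101.7 kcal/mol at B3LYP-D3(BJ)/def2-SVP and -95.2 kcal/mol at B3LYP-D3(BJ)/def2-TZVP; that is a shift of +6.5 kcal/mol. Over 296 counted steps of this class, the shift has a median of +5.6 kcal/mol, eight of ten from +5.1 kcal/mol to +6.4 kcal/mol; among those counted, this step lies over that span. Given a further step of the class, add 5.6 kcal/mol to the value at B3LYP-D3(BJ)/def2-SVP, and the result estimates its reaction energy at B3LYP-D3(BJ)/def2-TZVP, allowing 0.8 kcal/mol, as far as that span reaches from the median; such a margin covers the move from one level to the other and says nothing of the error left at the second. On this step: -101.7 kcal/mol plus 5.6 kcal/mol gives -96.1 kcal/mol; the value computed at B3LYP-D3(BJ)/def2-TZVP is -95.2 kcal/mol, a gap of 0.9 kcal/mol, outside the margin. On the same geometries the more reliable ωB97M-V/def2-TZVP gives this step a reaction energy of -104.9 kcal/mol.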